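How high is the barrier of this step in two kinds of calculation, and what do I allow for on a next step of its class?

Start with the groups at the reacting atoms, which you can read straight off the reaction as drawn: `[H]/[N:7]=[C:4](\C)CC.O[CH2:2][CH2:8][NH2:1]>>CC[C:4](C)([NH2:7])[CH2:2]O.[NH:1]=[CH2:8]`. Steps of two public data sets, computed anew, with the same pattern of forming, breaking and order-changing bonds between the same elements make up its class.

The molecule on the left is the imine of butanone. Its carbon C4 carries a methyl group and an ethyl group, and a double bond joins C4 to the nitrogen N7, which carries one hydrogen. The other molecule is ethanolamine, a chain of two carbons. C2 carries the hydroxyl group and two hydrogens. C8 carries two hydrogens and the amino nitrogen N1, and H1 is one of the two hydrogens on N1.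

Two bonds form and two break. In the chain, the carbon-carbon bond C2-C8 breaks, and C2, with its hydroxyl group, becomes attached to the imine carbon: C2-C4 forms. The N1-H1 bond breaks, and H1 passes to the imine nitrogen: H1-N7 forms. C4-N7 drops to a single bond, and C8-N1 rises to a double bond. At the saddle point the reacting atoms form a ring of six atoms, running C2, C4, N7, H1, N1, C8.

The new amino alcohol has C4 as a carbon bearing four groups: methyl, ethyl, hydroxymethyl and an amino group built on N7. The other product is methanimine, with C8 as a methylene end and one hydrogen on N1.

Both barriers are electronic energies in the gas phase, counted from the separated molecules, on geometries from B3LYP-D3(BJ)/def2-SVP. +1.5 kcal/mol: by so much this step's barrier moves from M06-2X/def2-TZVP, 81.7 kcal/mol, to ωB97M-V/def2-TZVP, 83.2 kcal/mol. The class's own record, 88 steps computed alike: a median move of +1.9 kcal/mol, eight of ten from +0.4 kcal/mol to +2.6 kcal/mol: this step lies inside that span. A next step of this class computed alike: its barrier at M06-2X/def2-TZVP plus the class's median, give or take 1.5 kcal/mol, is what to expect at ωB97M-V/def2-TZVP: it held in eight of ten or more of these steps. On this step itself 81.7 kcal/mol with the median added gives 83.6 kcal/mol, 0.4 kcal/mol from the 83.2 kcal/mol at ωB97M-V/def2-TZVP: within that allowance; without the median added the miss is 1.5 kcal/mol; this step is one of the 88 steps counted.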